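Which of the two alkyne carbons of `C#Cc1ccccc1F`, the one bearing the aromatic ring or the terminal one, offers the sulfur of `CSO` the lower barrier?

The drawn structures define the fork. In `Fc1ccccc1[C:6]#[CH:2]`, C6 is joined to the ring, at the ring carbon next to the one bearing fluorine, and C2 is the terminal carbon with its own hydrogen. In `C[S:9][OH:1]`, S9 carries a methyl group and O1, and O1 carries H1. Two bonds form and one breaks on either path: S9 bonds to one alkyne carbon, H1 leaves O1 for the other alkyne carbon, and O1 stays on S9. The bond between C2 and C6 is drawn triple in the alkyne and double in either product, and the bond between O1 and S9 goes from single to double. The two paths therefore use the same atoms and differ in which carbon takes which partner.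

One path, sulfur at more substituted carbon, is drawn as `Fc1ccccc1[C:6]#[CH:2].C[S:9][OH:1]>>C[S@:9]([C:6](c1ccccc1F)=[CH2:2])=[O:1]`. Here C6-S9 and C2-H1 form and O1-H1 breaks, giving `[CH2:2]=[C:6](c1ccccc1F)[S@@:9](C)=[O:1]`, in which C6 carries the ring and the sulfur and C2 is a methylene end. The other path, sulfur at less substituted carbon, is drawn as `Fc1ccccc1[C:6]#[CH:2].C[S:9][OH:1]>>C[S@:9](/[CH:2]=[CH:6]/c1ccccc1F)=[O:1]`. Here C2-S9 and C6-H1 form and O1-H1 breaks, giving `C[S@@:9](=[O:1])/[CH:2]=[CH:6]/c1ccccc1F`, with the sulfur on C2 and the ring on C6.

Throughout, by bond order is meant the Wiberg bond order in the IAO basis, at B3LYP-D3(BJ)/def2-SVP. Three questions stand open. How far has each bond come at each transition state? How high is each barrier? And in what respects do the two transition states differ?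

Begin with the path that bonds sulfur to C6. At its saddle point the calculation finds the new bond to sulfur as follows: C6-S9 stands at 39% of its change in bond order at the transition state of the sulfur at more substituted carbon path. The new bond to hydrogen lies on the terminal carbon, and C2-H1 stands at 41% of its change in bond order. The bond being broken is the one to oxygen, and O1-H1 stands at 42% of its change in bond order. Over the three bonds, on average the three forming and breaking bonds stand at 41% of their change in bond order.

The path that bonds sulfur to C2 has the same kinds of change with the two carbons exchanged. The new bond to sulfur now lies on the terminal carbon, and C2-S9 stands at 49% of its change in bond order at the transition state of the sulfur at less substituted carbon path. The new bond to hydrogen lies on the carbon bearing the ring, and C6-H1 stands at 33% of its change in bond order. The bond to oxygen is again the one being broken: O1-H1 stands at 34% of its change in bond order. Over the three bonds, on average the three forming and breaking bonds stand at 38% of their change in bond order.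

With both saddle points described, the energies can enter. The setting, unless another is named: electronic energy, ωB97M-V/def2-TZVP//B3LYP-D3(BJ)/def2-SVP, the gas phase, with a barrier measured from the separated molecules. For the two barriers, the calculation finds that going from the sulfur at less substituted carbon path to the sulfur at more substituted carbon path lowers the barrier in electronic energy above the separated molecules at ωB97M-V/def2-TZVP//B3LYP-D3(BJ)/def2-SVP in the gas phase by 1.3 kcal/mol, from 14.2 kcal/mol to 12.9 kcal/mol. On these two barriers, the sulfur at more substituted carbon path is favoured over the sulfur at less substituted carbon path, of the paths computed.

What separates the two transition states? The overall progress of the bonds comes first: the mean share of their change in bond order that the three forming and breaking bonds have made at the transition state of the sulfur at less substituted carbon path, 38%, and that at the transition state of the sulfur at more substituted carbon path, 41%, are about the same. The breaking bond is the next thing to compare, and the share of its change in bond order that O1-H1 has made at the transition state of the sulfur at more substituted carbon path, 42%, is larger than that at the transition state of the sulfur at less substituted carbon path, 34%. How evenly do the three bonds share the change? In the calculation, the synchronicity at the transition state of the sulfur at less substituted carbon path, 0.87, is smaller than that at the transition state of the sulfur at more substituted carbon path, 0.98.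

Each path can then be read on its own. For the path to C2, at the transition state of the sulfur at less substituted carbon path, C2-S9 is further along than C6-H1, and O1-H1 and C6-H1 are about equally far along at the transition state of the sulfur at less substituted carbon path. For the path to C6, at the transition state of the sulfur at more substituted carbon path, O1-H1 and C2-H1 are about equally far along, and at the transition state of the sulfur at more substituted carbon path, O1-H1 and C6-S9 are about equally far along.

Where does each saddle point stand along its own path? The computed bond orders place them this way: the transition state of the sulfur at more substituted carbon path is central, and the transition state of the sulfur at less substituted carbon path is early.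

The two products are different molecules, and their energies can be compared as well. Between them, the reaction energy in electronic energy between the separate, relaxed molecules of the two sides at ωB97M-V/def2-TZVP//B3LYP-D3(BJ)/def2-SVP in the gas phase on the sulfur at more substituted carbon path, -31.1 kcal/mol, is higher than that on the sulfur at less substituted carbon path, -32.4 kcal/mol.

What do the same structures give with the method that optimised them? The barrier in electronic energy above the separated molecules at B3LYP-D3(BJ)/def2-SVP in the gas phase on the sulfur at less substituted carbon path, 8.8 kcal/mol, is higher than that on the sulfur at more substituted carbon path, 5.8 kcal/mol.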